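The ring in which the bonds change has five atoms at the saddle point, and the reaction as drawn tells which five: `Br[C:7]#[N+:4][O-:3].CC(C)(C)/[CH:5]=[CH:6]/[N+](=O)[O-]>>CC(C)(C)[C@H:5]1[O:3][N:4]=[C:7](Br)[C@@H:6]1[N+](=O)[O-]`.

When I plan a ring like this, I start with what each partner brings. On the left stands `[O-:3][N+:4]#[C:7]Br`, a short chain with bromine on C7, a triple bond from C7 to N4, and O3 at the other end. N4 is drawn with a plus sign and O3 with a minus sign. The two ends of this chain, C7 and O3, are the atoms that pick up new bonds. Next to it stands `CC(C)(C)/[CH:5]=[CH:6]/[N+](=O)[O-]`, a trans alkene with two different ends: C5 carries the tert-butyl group and C6 carries the nitro group. Each of these two carbons also keeps its one hydrogen.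

Now read across the arrow. O3 ends up on C5, the carbon with the tert-butyl group, and C7 ends up on C6, the carbon with the nitro group. Two bonds form, C7-C6 and O3-C5. C7-N4 drops to a double bond, and C6-C5 drops to a single bond. O3-N4 is drawn as a single line on both sides of the arrow.

The product is `CC(C)(C)[C@H:5]1[O:3][N:4]=[C:7](Br)[C@@H:6]1[N+](=O)[O-]`, an isoxazoline: a five-membered ring of O3, N4, C7, C6 and C5. Bromine is still on C7, the nitro group is still on C6, and the tert-butyl group is still on C5. The plus on N4 and the minus on O3 are gone from the drawing, and the nitro group keeps its own signs. C5 and C6 are now stereocentres, each drawn with a defined configuration.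

How high is the pass between the two partners and this ring?

Each number in a solvent rests on single points at the gas-phase geometries, in electronic energy at B3LYP-D3(BJ)/def2-SVP, and is set against the gas phase; the barrier is counted from the complex of the two partners; up to 0.5 kcal/mol counts as about the same.

The calculation finds a barrier of 12.3 kcal/mol in the gas phase.

Acetonitrile lowers the barrier by 0.1 kcal/mol in the conductor-like model and lowers it by 0.6 kcal/mol in SMD: the first counts as about the same as in the gas phase.

Toluene leaves the barrier unchanged to the tenth of a kcal/mol in the conductor-like model and leaves it unchanged to the tenth of a kcal/mol in SMD: both count as about the same as in the gas phase.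

In the conductor-like model the barrier comes out about the same in acetonitrile and in toluene: 0.1 kcal/mol apart.

By charge is meant the IAO charge.

The labelled atoms are O3, N4 and C7 of the bromine-bearing partner and C5 and C6 of the alkene; at them C7-C6 and O3-C5 are the new bonds, C7-N4 drops to a double bond, and C6-C5 drops to a single bond.

The labelled atoms bear 0.20 e less charge, whatever its sign, at the transition state than at the reactant end of the path.

Of every 100 steps computed alike whose labelled atoms bear over 0.10 e less charge, signs aside, at the transition state, acetonitrile in the conductor-like model lowers the barrier in 31, leaves it about the same in 36 and raises it in 33: this step is one of the 36 with about the same barrier; in SMD acetonitrile lowers this step's barrier.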